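Which bonds are made and broken in `C[C:7]#[N+:10][C-:3](c1ccoc1)[CH:4]=[C:9](C)[CH3:6]>>C/[CH:7]=[N:10]/[C:3](c1ccoc1)=[CH:4]\[C:9](C)=[CH2:6]`, and what barrier belongs to this step? H6-C7 has to be made and H6-C6 has to be broken. The step drawn here, read from left to right, is a [1,6] shift of hydrogen from a methyl group, cis to the dipole on the far carbon of the vinyl group, to the nitrile carbon of a C-vinyl nitrile ylide, giving a 2-azatriene. In the reactant, a triple bond joins C7 to N10, and C7 carries a methyl group besides. N10 bears the formal positive charge and C3 the formal negative charge. C3 is bonded to N10, to C4 and to a furan ring through one of the ring carbons. C4 bears one hydrogen and a double bond to C9. C9 carries a methyl group and C6, and C6 is the methyl carbon that holds H6 along with two further hydrogens. In the product, C7 bears a methyl group, the former H6 and a double bond to N10, and the formal charges are gone. C4-C3 rises to a double bond, C9-C4 drops to a single bond, and C6-C9 rises to a double bond, which leaves C6 as a methylene end.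

Barriers from the reactant at its lowest located minimum, in electronic energy, in the gas phase, on geometries optimised at B3LYP-D3(BJ)/def2-SVP. -0.8 kcal/mol: by so much this step's barrier moves from B3LYP/def2-SVP, 12.1 kcal/mol, to B3LYP-D3(BJ)/def2-SVP, 11.3 kcal/mol. The 166 steps of its class computed alike show -1.9 kcal/mol in the median for that change, eight of ten between -3.2 kcal/mol and -0.7 kcal/mol: this step lies inside that span. The barrier at B3LYP-D3(BJ)/def2-SVP of a next step computed alike is estimated by its barrier at B3LYP/def2-SVP with the class's median added, give or take 1.3 kcal/mol: in the class itself that held for eight of ten or more of the steps. By themselves this step's two barriers differ by 0.8 kcal/mol; with the median added the sum reads 10.2 kcal/mol and misses by 1.1 kcal/mol: within the allowance; on this step the median added makes the miss larger, not smaller. This step belongs to the 166 steps counted.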